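`C[C:6](C)=[N:4]/[CH:3]=[C:9](\N)O`

Look with me at the ring of four atoms in which everything happens: C6, N4, C3 and C9. In the open chain `C[C:6](C)=[N:4]/[CH:3]=[C:9](\N)O` three of its four sides are already there. C6 is joined to N4 by a double bond, N4 to C3 by a single bond, and C3 to C9 by a double bond. C6 carries two methyl groups; C9 carries an amino group and a hydroxyl group. What is missing? The fourth side, between the two ends of the chain.

Now look at the product, `C[C:6]1(C)[N:4]=[CH:3][C:9]1(N)O`. C9-C6 forms, and the ring is closed. Around it the drawn bonds shift by one place. C9-C3 drops to a single bond. C3-N4 rises to a double bond. C6-N4 drops to a single bond. So you have one new bond and three bonds that change their order, all inside the same four atoms.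

That leaves you with questions which the drawings alone cannot settle. How long is C9-C6 at the points along the way, and how much of a bond is it there? Where on the path does the transition state lie? How high is the barrier?

Two agreements come first, so that you know what each number means. On the bonds, by bond order is meant the Wiberg bond order in the IAO basis, by charge the IAO charge. On the energies, what follows is electronic energy at B3LYP-D3(BJ)/def2-SVP in the gas phase wherever nothing else is named, with each barrier counted from the minimum at the reactant end of the path.

Now walk the path from the reactant end, and keep your eye on the two chain ends, C9 and C6. Where do they stand near the start of the stretch? The calculation finds that 5% into the stretch of the path in which the bonds change, the electronic energy at B3LYP-D3(BJ)/def2-SVP in the gas phase stands at 36.6 kcal/mol above the minimum at the reactant end of the path; C9-C6 is 2.47 Å long (bond order 0.11).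

Note the distance, the bond order and the energy for yourself. What do you look at next? The same pair of atoms again, this time at the top of the profile.

Where is that top? According to the calculation, the transition state comes at 41% of the stretch of the path in which the bonds change. And what does the molecule look like there? The calculation finds that 41% into the stretch of the path in which the bonds change, the electronic energy at B3LYP-D3(BJ)/def2-SVP in the gas phase stands at 48.9 kcal/mol above the minimum at the reactant end of the path; C9-C6 is 2.18 Å long (bond order 0.42).

Set these values beside those of the point you noted, and read off for yourself what has happened to the new bond.

That brings you to the last question, the height of the climb. For the ring closure the calculation gives a barrier of 48.9 kcal/mol in electronic energy above the minimum at the reactant end of the path at B3LYP-D3(BJ)/def2-SVP in the gas phase. Does a second method on the same geometries give another number? There the calculation gives a barrier of 48.1 kcal/mol in electronic energy above the minimum at the reactant end of the path at ωB97M-V/def2-TZVP//B3LYP-D3(BJ)/def2-SVP in the gas phase.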